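`CO[C@@H]1[C@@H](C#N)[C@H:1]2[C:7](=O)[O:8][C@@H:3]1[CH:4]=[CH:9]2>>O=[C:7]=[O:8].CO[C@@H]1[C@@H](C#N)[CH:1]=[CH:9][CH:4]=[CH:3]1`

`N#C[C@@H]1[C@@H](Cl)[C@H:3]2[CH:4]=[CH:9][C@@H:1]1[C:7](=O)[O:8]2>>O=[C:7]=[O:8].N#C[C@@H]1[C@@H](Cl)[CH:3]=[CH:4][CH:9]=[CH:1]1`

As drawn, from left to right, either reaction is a retro-Diels-Alder loss of carbon dioxide from the bicyclic adduct of a 2-pyrone and an alkene.

One group separates these two: the methoxy member has a methoxy group on a ring carbon where the chloro member has a chlorine atom. Each reactant is a bridged bicycle built on a six-membered carbon ring, with a lactone bridge of one carbonyl carbon and one ring oxygen across it. The bridgeheads are C1 and C3. Three paths run between them: through C7 and O8, through C9 and C4, and through the two saturated carbons that carry the substituents. In both members C1-C7 and C3-O8 break; these are the two bonds that go. C1-C9 rises to a double bond, C4-C3 rises to a double bond, C9-C4 drops to a single bond, and O8-C7 rises to a double bond. The changed group stands on the saturated carbon bonded to C3, next to a reacting atom. The cyano group, present in both members, stands on the other saturated carbon, the one bonded to C1. The products are carbon dioxide, made of C7, O8 and the carbonyl oxygen, and a six-membered ring with double bonds C1-C9 and C4-C3, which keeps both saturated carbons and their groups.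

The zero of both barriers is the reactant at its lowest located minimum; which barrier is the lower is said only for gaps over 1.0 kcal/mol; the numbers compared are electronic energies at B3LYP-D3(BJ)/def2-SVP; the energies in both media rest on the geometries optimised in the gas phase. In the gas phase, the methoxy member has a barrier of 33.7 kcal/mol and the chloro member one of 32.5 kcal/mol; between the two lies a gap of 1.2 kcal/mol, the chloro member being the lower. In a conductor-like polarizable continuum model of toluene the calculation gives 32.6 kcal/mol for the methoxy member and 31.5 kcal/mol for the chloro member: the two lie 1.1 kcal/mol apart, and the chloro member has the lower barrier. With the change of medium the methoxy member's barrier moves by -1.1 kcal/mol and the chloro member's by -1.0 kcal/mol; the gap between the two, counted as the chloro member's barrier less the methoxy member's, changes from -1.2 kcal/mol to -1.1 kcal/mol, by 0.1 kcal/mol. With 115 pairs of 117 reactions of this class counted, a gap moves by 0.2 kcal/mol in the median where a barrier moves by 1.0 kcal/mol (sizes alone), and by 0.3 kcal/mol or less in eight pairs of ten; of the 26 pairs with a called gap in the gas phase the order is the same in the conductor-like model of toluene for 25, the other way round for none and too close to call for 1; this pair is one of those counted. As for a further pair of this class, the gap in the conductor-like model of toluene is estimated as the gap in the gas phase, plus or minus 0.3 kcal/mol in eight cases of ten; a single barrier is another matter: its median move, 1.0 kcal/mol, is at least twice the gap's, 0.2 kcal/mol; the 0.3 kcal/mol comes from the spread of the gaps' moves and says nothing of the error of the continuum model. For this pair the gap's move is 0.1 kcal/mol: within the 0.3 kcal/mol that covers eight cases of ten; the order of the two holds, with the chloro member the lower in the gas phase as in the conductor-like model of toluene.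

How often such an estimate holds was counted on some computed cases of the class; for further cases it may hold less often.

On the same geometries the more reliable ωB97M-V/def2-TZVP gives gas-phase barriers of 40.7 kcal/mol for the methoxy member and 39.8 kcal/mol for the chloro member.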